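In `CC(=O)[C:2]#[N+:5][O-:6].C1CC[C:3](=[S:7])C1>>CC(=O)[C:2]1=[N:5][O:6][C:3]2(CCCC2)[S:7]1`, an acetyl group sits on C2, with its carbonyl carbon bonded directly to C2. C2 is triply bonded to N5, which bears a formal positive charge, and N5 is joined to O6, which bears a formal negative charge. The other molecule has a sulfur atom doubly bonded to a carbon of a five-membered carbon ring. These two atoms are S7 and C3, and the two neighbours of C3 in the ring are methylene groups. Partner A is `CC(=O)[C:2]#[N+:5][O-:6]`, which bears C2, N5 and O6, and partner B is `[S:7]=[C:3]1CCCC1`, which bears C3 and S7. The step drawn here, read from left to right, is a 1,3-dipolar cycloaddition of a nitrile oxide to a thiocarbonyl group.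

The structures on the two sides of the arrow fix the bond changes. Two bonds form, C2-S7 and O6-C3, and a new ring closes through C2, N5, O6, C3 and S7. In the drawing, the triple bond C2-N5 becomes a double bond and S7-C3 drops to a single bond. C3 ends up as the atom shared by the new ring and the carbon ring. Several questions are open. Do the two new bonds arise in one passage, or does an intermediate lie between them? How long are they at the transition state, and how far have they come? Which partner gives electrons, and what does it cost to bend each partner into shape?

The path runs in one stage. The saddle point, where the reacting atoms form a ring of five atoms, has C2-S7 at 2.41 Å and O6-C3 at 2.40 Å at the transition state. The product has a C2-S7 distance of 1.78 Å at the product end of the path and an O6-C3 distance of 1.46 Å. For the electronic changes, the bond orders are of Wiberg's kind, in the IAO basis and the charges are IAO charges, at B3LYP-D3(BJ)/def2-SVP. The new contacts show a bond order of 0.30 for C2-S7 at the transition state and a bond order of 0.19 for O6-C3. Among the bonds already present, the saddle point has a bond order of 2.08 for C2-N5, a bond order of 1.59 for S7-C3 and a bond order of 1.44 for N5-O6. Where does this point lie between reactants and product? The two forming bonds have made 25% of their change in bond order on average, and the transition state is early.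

The question of electron flow comes next. Partner B has given up 0.03 e of charge at the transition state, and partner A has taken up 0.03 e of charge at the transition state. The frontier orbitals of the separate molecules give a matching direction: the gap from the HOMO of partner B to the LUMO of partner A at B3LYP-D3(BJ)/def2-SVP, 3.4 eV, is smaller than the gap from the HOMO of partner A to the LUMO of partner B at B3LYP-D3(BJ)/def2-SVP, 5.8 eV.

The energies come now, and unless something else is named, an energy here is an electronic energy at ωB97M-V/def2-TZVP on geometries from B3LYP-D3(BJ)/def2-SVP in the gas phase, and a barrier is counted from the separated molecules. What does the bending cost? The electronic distortion energy of partner B at B3LYP-D3(BJ)/def2-SVP in the gas phase, 2.5 kcal/mol, is smaller than that of partner A, 13.8 kcal/mol. Against this cost stands an electronic interaction energy of -17.1 kcal/mol between the two distorted partners at the transition state at B3LYP-D3(BJ)/def2-SVP in the gas phase. How high is the climb from the separated molecules? The calculation gives a 3.7 kcal/mol barrier in electronic energy above the separated molecules at ωB97M-V/def2-TZVP//B3LYP-D3(BJ)/def2-SVP in the gas phase. Where does the step end? The closed ring lies at the end of the path, with a reaction energy in electronic energy between the separate, relaxed molecules of the two sides at ωB97M-V/def2-TZVP//B3LYP-D3(BJ)/def2-SVP in the gas phase that comes to -49.7 kcal/mol.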